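Notes to self on the fragmentation of `CC(C)(N=O)C(=O)O` into `CC(C)=C=O` and `O=NO`, labelled `C[C:3](C)([N:7]=O)[C:6](=O)[OH:4]>>C[C:3](C)=[C:6]=O.O=[N:7][OH:4]`.

On seeing the structures, the forecaster thought of a four-centre exchange of partners. What can be read off the drawing is this. The nitroso nitrogen N7 sits on C3, which also carries two methyl groups. The hydroxyl oxygen O4 sits on the neighbouring carboxyl carbon C6. To reach the products, C3-N7 breaks, C6-O4 breaks and O4-N7 forms, while C3-C6 rises to a double bond. The hydroxyl group leaves C6 and ends up on nitrogen.

The forecaster reasoned that a ring this tight should give poor orbital overlap for a heavy atom moving across it, and that this alone would push the barrier up. It argued that some features should soften the cost. In the forecaster's view the hydroxyl oxygen would act as a nucleophile toward an electrophilic nitroso nitrogen, so that the new bond would have some character of an intramolecular addition. The forecaster thought the two methyl groups would stabilise the developing ketene carbon as the nitrogen departs. It reasoned that the carboxyl carbon should turn readily into the cumulated carbon, since it was mistakenly thought to be suitably hybridised already, when in fact it must rehybridise from trigonal to linear. Against that, the forecaster judged that cleaving a carboxylic carbon-oxygen bond and a carbon-nitrogen bond at once would be costly, and the barrier guess was the balance of these considerations.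

On geometry, the forecaster expected the breaking carbon-oxygen bond to be stretched beyond its resting length. It expected the forming oxygen-nitrogen bond to sit at an intermediate distance of the same kind, since it assumed that making and breaking would run synchronously in the ring. The forecaster pictured all these bonds as partway through their change with the fragments still bound to each other, and it concluded that the transition state would be central.

Now the computed geometry, bond by bond. At the saddle point the reacting atoms O4, C6, C3 and N7 form a ring of four atoms. For the new bond, the optimised structures have O4-N7 measuring 1.74 Å at the transition state, against O4-N7 measuring 1.40 Å at the product end of the path. On that distance, the blind forecast of 1.90 Å for O4-N7 at the transition state came out 0.16 Å too long. The carboxyl bond starts with C6-O4 measuring 1.34 Å at the reactant end of the path, and the saddle point shows C6-O4 measuring 2.02 Å at the transition state. The forecast of 1.95 Å for C6-O4 came out 0.07 Å too short, which counts as a hit. The third bond of the set goes from C3-N7 measuring 1.54 Å at the reactant end of the path to C3-N7 measuring 2.65 Å at the transition state.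

Next question: how high is the saddle point? A convention to fix for my later reading: the level is M06-2X/def2-TZVP//B3LYP-D3(BJ)/def2-SVP in the gas phase and the energies are given in electronic energy, unless something else is named; a barrier is counted from the minimum at the reactant end of the path. To see the spread between methods I note a barrier in electronic energy above the minimum at the reactant end of the path at B3LYP-D3(BJ)/def2-SVP in the gas phase that comes to 58.2 kcal/mol. A second check is a barrier in electronic energy above the minimum at the reactant end of the path at ωB97M-V/def2-TZVP//B3LYP-D3(BJ)/def2-SVP in the gas phase that comes to 66.8 kcal/mol. The reference value of these notes is a barrier in electronic energy above the minimum at the reactant end of the path at M06-2X/def2-TZVP//B3LYP-D3(BJ)/def2-SVP in the gas phase that comes to 69.6 kcal/mol. As to the height, the blind forecast of 42.0 kcal/mol for the barrier in electronic energy above the minimum at the reactant end of the path at M06-2X/def2-TZVP//B3LYP-D3(BJ)/def2-SVP in the gas phase came out 27.6 kcal/mol too low. The step as a whole carries a reaction energy of 42.7 kcal/mol in electronic energy between the minima at the two ends of the path at M06-2X/def2-TZVP//B3LYP-D3(BJ)/def2-SVP in the gas phase.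

Last question: how far along are the bonds at the saddle point? Definitions for this part: charges are IAO charges and bond orders are Wiberg bond orders in the IAO basis, at B3LYP-D3(BJ)/def2-SVP. Going through the bonds in turn, O4-N7 has made 58% of its change in bond order at the transition state, C3-N7 has made 83% of its change in bond order and C6-O4 has made 75% of its change in bond order. Breaking is thus ahead of making, so the step is less synchronous than the forecaster assumed. Regarding the sequence, along the path C3-N7 changes before O4-N7, and the path has a single stage. The carbon-carbon link of the ring shows a bond order of 1.47 for C3-C6 at the transition state. For the overall measure, on average the three forming and breaking bonds stand at 72% of their change in bond order. Where that leaves the saddle point on the path: the blind forecast that the transition state would be central does not hold: the transition state is late.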